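`CC(C)[C:7]#[N+:4][O-:9].C/[CH:2]=[CH:8]/C=O>>CC(C)[C:7]1=[N:4][O:9][C@@H:2](C)[C@@H:8]1C=O`

`CC(C)[C:7]#[N+:4][O-:9].C/[CH:2]=[CH:8]/Cl>>CC(C)[C:7]1=[N:4][O:9][C@@H:2](C)[C@@H:8]1Cl`

Each of the two reactions drawn here, read from left to right, is a 1,3-dipolar cycloaddition of a nitrile oxide to an alkene.

The nitrile oxide is the same in both reactions. C7 bears an isopropyl group and is triple-bonded to N4, and N4 is bonded to O9; N4 has the formal plus charge and O9 the formal minus charge. The alkene partner also has a common frame: a methyl group on C2 and a double bond between C2 and C8. The bond changes are the same in both reactions as well. Two bonds form, C7-C8 and O9-C2. C8-C2 drops to a single bond and C7-N4 drops to a double bond. Nothing leaves, and every atom of both partners ends up in the product. The one group that is changed sits on C8: in the formyl member C8 bears a formyl group, and in the chloro member it bears a chlorine atom. C8 is an atom that gains a bond, so the change stands directly on a reacting atom. Each product is a ring of five atoms, C7, N4, O9, C2 and C8. The isopropyl group stays on C7, the methyl group stays on C2, and the formyl group or the chlorine atom stays on C8.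

The level B3LYP-D3(BJ)/def2-SVP and the gas phase hold for every barrier here; at 1.0 kcal/mol or less a gap counts as too close to call; no structure is optimised anew for the other kind of energy: geometries and harmonic frequencies are those of B3LYP-D3(BJ)/def2-SVP; the zero of both barriers is the separated molecules; the free energies are for 298.15 K, each molecule taken as an ideal gas at 1 atm; two freely moving molecules have become one body at the saddle point, which trades translation and rotation for vibration, and the free energy counts this trade where the electronic energy does not.

For the formyl member the barrier in electronic energy is 4.6 kcal/mol, for the chloro member it is 9.1 kcal/mol; between the two lies a gap of 4.5 kcal/mol, the formyl member being the lower.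

In free energy the calculation gives 18.4 kcal/mol for the formyl member and 22.4 kcal/mol for the chloro member; between the two lies a gap of 4.0 kcal/mol, the formyl member being the lower.

From electronic energy to free energy the formyl member's barrier moves by +13.8 kcal/mol and the chloro member's by +13.3 kcal/mol: the gap (the chloro member's barrier less the formyl member's) goes from +4.5 kcal/mol to +4.0 kcal/mol and so moves by 0.5 kcal/mol.

Among 781 counted pairs that 884 reactions of the class form, a gap moves by 0.4 kcal/mol in the median where a barrier moves by 13.0 kcal/mol (sizes alone), and by 0.8 kcal/mol or less in eight pairs of ten; 445 of the pairs have a gap that is called in electronic energy: in free energy the order is kept in 367 of these, turned round in none and too close to call in 78; this pair is among those counted.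

As for a further pair of this class, the gap in electronic energy stands for the gap in free energy, give or take 0.8 kcal/mol in eight cases of ten; a barrier by itself moves by 13.0 kcal/mol in the median, at least twice as far as a gap (0.4 kcal/mol); how true the harmonic treatment is lies outside these numbers.

Worked on this pair: a move of 0.5 kcal/mol, within the 0.8 kcal/mol that eight of ten keep; and the order stands: the lower barrier is the formyl member's in electronic energy and in free energy.

How often such an estimate holds was counted on some computed cases of the class; for further cases it may hold less often.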